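`[H]/N=[C:5]1/[C@@H]2C[C@@H]2[CH2:9][O:4]1>>[H]/N=[CH:5]/[C@@H]1C[C@@H]1[CH:9]=[O:4]`

As drawn, the reactant is a five-membered ring holding one oxygen and an exocyclic imine carbon, fused to a cyclopropane. The product keeps the cyclopropane and carries an aldehyde group and an open imine group on neighbouring ring carbons. C5-H9 forms, while C9-H9 and C5-O4 break.

Reactant end of the path, transition state, product end: in that order, the Wiberg orders (IAO basis, at B3LYP-D3(BJ)/def2-SVP) of the bonds that change: C5-H9 0.01, 0.16, 0.92; C9-H9 0.94, 0.68, 0.00; C5-O4 1.02, 0.18, 0.00; O4-C9 0.94, 1.34, 1.90.

C5-O4 is the ring bond between the oxygen and the imine carbon, and C5-H9 is the new bond from that carbon to the migrating hydrogen; of the bonds that form or break, C5-O4, which breaks, has come furthest at the transition state, 82% of its change in bond order, and C5-H9, which forms, least, 16%.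

The synchronicity at the transition state is 0.53: it is counted only over the bonds that form or break (C5-H9, C9-H9 and C5-O4), not over those that only change their order, and 1 would mean that all of them have gone through the same share of their change in bond order.

In e, and once more in the order reactant end of the path, transition state, product end, the named atoms bear these IAO charges, at B3LYP-D3(BJ)/def2-SVP: H9 0.14, -0.01, 0.09; C9 -0.04, 0.10, 0.26; O4 -0.36, -0.64, -0.37; C5 0.34, 0.34, 0.05.

O4 is the ring oxygen that ends as the aldehyde oxygen, and H9 is the hydrogen that leaves the methylene group next to it. The calculation finds that at the transition state O4 is more negative than at the reactant end of the path, by 0.28 e, and than at the product end, by 0.27 e; at the transition state H9 is more negative than at the reactant end of the path, by 0.15 e, and than at the product end, by 0.10 e.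

C9 is the methylene carbon bonded to the ring oxygen and to a cyclopropane carbon, and it ends as the aldehyde carbon. By the computed charges, on the way to the transition state C9 has become more positive by 0.14 e: the largest such shift among the named atoms.

The Wiberg orders of an atom's own changing bonds, summed at the reactant end of the path, then at the transition state, then at the product end: O4 (C5-O4 and O4-C9): 1.96, 1.52, 1.90, with its lowest value at the transition state; H9 (C5-H9 and C9-H9): 0.95, 0.84, 0.92, with a value at the transition state that is neither its lowest nor its highest by as much as 0.10; C9 (C9-H9 and O4-C9): 1.88, 2.02, 1.90, with its highest value at the transition state.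

Of every 100 named atoms, in the steps computed for this set as this one was, that have two or more changing bonds and are more negative at the transition state than at either end of the path, the sum of these bonds' orders is lowest at the transition state, by 0.10 or more against both ends, in 95, neither lowest nor highest by that much in 5, and highest in 0; O4 is one of the 95 with the lowest sum at the transition state; H9 is one of the 5 in which it is neither.

At the transition state the reacting atoms C5, O4, C9 and H9 form a ring of four atoms, and for the passage through it the calculation gives a 93.0 kcal/mol barrier in electronic energy above the minimum at the reactant end of the path at ωB97M-V/def2-TZVP//B3LYP-D3(BJ)/def2-SVP in the gas phase.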